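Which groups sit on or next to the reacting atoms of `COC(=O)C[C@@:2]1(C)[CH2:9][C:5](=O)[O:8]1>>COC(=O)C[C:2](C)=[CH2:9].O=[C:5]=[O:8]`?

As drawn, from left to right, this step is a loss of carbon dioxide from a beta-lactone ([2+2] cycloreversion to an alkene).

What is the reactant? It is a lactone with a four-membered ring, and it carries an open-chain ester group in its side chain. The ring runs from C2 to C9, from C9 to C5, from C5 to O8 and from O8 back to C2.

What does C2 carry? C2 is a quaternary carbon and the one stereocentre of the reactant. Beyond its ring bonds to C9 and O8, it holds a methyl group and a methylene joined to the ester group of the side chain.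

And the other ring atoms? C9 is a ring methylene with two hydrogens, bonded to C2 and C5. C5 is the carbonyl carbon of the lactone: it has a doubly bonded oxygen outside the ring and single bonds to C9 and O8. O8 is the ring oxygen, bonded to C5 and C2.

Which bonds break? C9-C5 breaks and C2-O8 breaks. These are the two ring bonds on opposite sides of the ring. No bond of the methyl group or of the side chain changes.

What is new in the products? The ring is gone, and two molecules stand in its place. C9-C2 rises to a double bond in `[CH2:9]=[C:2](C)CC(=O)OC`, an open-chain ester in which C9 is a methylene end and C2 is no longer a stereocentre. O8-C5 rises to a double bond in `O=[C:5]=[O:8]`, where C5 now bears two doubly bonded oxygens.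

Barriers from the reactant at its lowest located minimum, in electronic energy, in the gas phase, on geometries optimised at B3LYP-D3(BJ)/def2-SVP. At M06-2X/def2-TZVP this step's barrier is 40.7 kcal/mol, at ωB97M-V/def2-TZVP 39.7 kcal/mol: a move by -1.0 kcal/mol. In its class, 167 steps computed alike, the same change comes to -0.6 kcal/mol in the median and to between -1.2 kcal/mol and 0.0 kcal/mol in eight of ten: this step lies inside that span. For a next step of this class computed alike: add the class's median to the barrier at M06-2X/def2-TZVP and allow for 0.6 kcal/mol: in eight of ten or more of these steps the sum lay that near the barrier at ωB97M-V/def2-TZVP. For this step the sum is 40.1 kcal/mol and the barrier at ωB97M-V/def2-TZVP 39.7 kcal/mol: 0.4 kcal/mol apart, within the allowance; without the median added the miss is 1.0 kcal/mol; this step is one of the 167 steps counted.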